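The forecaster saw the two drawn molecules, the list of bonds that change, the level of theory and the medium; it saw no energy, no length and no bond order. What the drawings show is quickly told: partner A is `[CH2:4]=[C:9](C)/[CH:5]=[CH:8]/C`, which bears C4, C5, C8 and C9, and partner B is `[CH2:1]=[CH:3]C(=O)OC`, which bears C1 and C3. The whole step reads `C[C:9](=[CH2:4])/[CH:5]=[CH:8]/C.COC(=O)[CH:3]=[CH2:1]>>COC(=O)[C@@H:3]1[CH2:4][C:9](C)=[CH:5][C@H:8](C)[CH2:1]1`. In partner A the chain runs C4, C9, C5, C8, with a methyl group on C9 and another on C8. In partner B the ester group stands on C3, and C1 is a methylene end. C4-C3 forms and C8-C1 forms, and the product is a ring of six carbon atoms. C9-C5 rises to a double bond, while C4-C9, C5-C8 and C3-C1 each drop to a single bond.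

From these drawings the forecaster reasoned toward the two lengths at the saddle point. It reasoned that the methyl group on C9 pushes electron density toward the far end of the chain, so that C8 should be the more nucleophilic terminus, but this premise is probably mistaken, since both methyl groups favour C4 as the nucleophilic end. On that premise the forecaster expected C8 to attack the unsubstituted carbon of the other molecule, and it expected this contact to be the shorter of the two. The contact at C3 should stay longer, the forecaster thought, since it judged the ester-bearing carbon to be the more hindered and more stabilised end. On the position of the saddle point, the forecaster argued that with an electron-poor alkene the saddle point should be reached early, so that both new contacts would still stand beyond their final lengths. For the barrier, the forecaster reasoned that the ester group should bring the cost below that of an unactivated alkene. It thought that the rotation of the chain from the drawn s-trans form into the s-cis form would add a penalty to the intrinsic cost of the ring closure.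

The optimised saddle point has the reacting atoms in a ring of six, endo, with partner A s-cis. At the ester-bearing end, the geometry shows C4-C3 measuring 2.36 Å at the transition state, against C4-C3 measuring 1.53 Å at the product end of the path. For this contact, the blind forecast of 2.45 Å for C4-C3 at the transition state was 0.09 Å too long, which counts as a hit. At the methylene end, the same structure has C8-C1 measuring 2.13 Å, against C8-C1 measuring 1.55 Å at the product end of the path. The blind forecast of 2.15 Å for C8-C1 at the transition state was 0.02 Å too long, which counts as a hit.

How far the bonding has changed at this geometry is a matter of bond orders, and a convention is needed: the charges are IAO charges and the bond orders are of Wiberg's kind, in the IAO basis, at B3LYP-D3(BJ)/def2-SVP. By that count C4-C3 stands at 29% of its change in bond order at the transition state, and C8-C1 stands at 42% of its change in bond order. The bonds of the old framework are given as a bond order of 1.51 for C4-C9, a bond order of 1.44 for C5-C8 and a bond order of 1.46 for C3-C1, and the new double bond appears as a bond order of 1.35 for C9-C5. Over both new bonds, on average the two forming bonds stand at 35% of their change in bond order. As to where the saddle point lies on the path, the blind forecast that the transition state would be early holds: the saddle point is early.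

The height remains, and it needs a convention too: barriers are counted from the separated molecules; unless something else is named they are given in electronic energy, in the gas phase, at M06-2X/def2-TZVP//B3LYP-D3(BJ)/def2-SVP. The cost can be split between the two molecules at the level of the geometry: the 20.8 kcal/mol of electronic energy to distort partner A, the 9.2 kcal/mol of electronic energy to distort partner B and the electronic interaction energy of -19.9 kcal/mol between them add up to the barrier of 10.1 kcal/mol in electronic energy above the separated molecules at B3LYP-D3(BJ)/def2-SVP in the gas phase. The ring closure itself comes with a -43.8 kcal/mol reaction energy in electronic energy between the separate, relaxed molecules of the two sides at M06-2X/def2-TZVP//B3LYP-D3(BJ)/def2-SVP in the gas phase. For the climb to the saddle point the calculation finds a 16.4 kcal/mol barrier in electronic energy above the separated molecules at M06-2X/def2-TZVP//B3LYP-D3(BJ)/def2-SVP in the gas phase. Regarding that height, the blind forecast of 17.5 kcal/mol for the barrier in electronic energy above the separated molecules at M06-2X/def2-TZVP//B3LYP-D3(BJ)/def2-SVP in the gas phase was 1.1 kcal/mol too high, which counts as a hit.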